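`CC[N-:2]/[N+:3](C)=[N:8]/C.C1[CH:5]=[CH:1]1`

We start at the board with a ring of five atoms: N2, N3, N8, C5 and C1. Everything that changes in this step changes inside that ring. Here is the reaction as drawn: `CC[N-:2]/[N+:3](C)=[N:8]/C.C1[CH:5]=[CH:1]1>>CC[N:2]1[N:3](C)[N:8](C)[C@@H:5]2C[C@H:1]12`.

Three of the five atoms are the chain of `CC[N-:2]/[N+:3](C)=[N:8]/C`. N2 carries the ethyl group and the formal negative charge. N3, the middle atom, carries a methyl group and the formal positive charge. N8 carries the other methyl group and is joined to N3 by a double bond. The remaining two atoms belong to `C1[CH:5]=[CH:1]1`, a three-membered ring in which C5 and C1 are joined by a double bond, each carries one hydrogen, and a methylene group bridges the two.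

As drawn, from left to right, this step is a 1,3-dipolar cycloaddition of an azimine to an alkene.

Two bonds form, N8-C5 and N2-C1, and the middle atom N3 takes neither of them. N8-N3 drops to a single bond, and C5-C1 drops to a single bond. In `CC[N:2]1[N:3](C)[N:8](C)[C@@H:5]2C[C@H:1]12` the chain N2, N3, N8 is closed through C5 and C1 into a five-membered ring, the methylene group still bridges C5 and C1, and the formal charges on N2 and N3 are gone. The path we follow here is the exo one, with the methylene group pointing away from N3.

Two conventions go on the board now. Unless something else is named, an energy here is an electronic energy at B3LYP-D3(BJ)/def2-SVP in the gas phase, and a barrier is counted from the complex of the two partners. By bond order is meant the Wiberg bond order in the IAO basis, by charge the IAO charge.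

Our eyes go to the pairs N8 with C5 and N2 with C1. 1% into the stretch of the path in which the bonds change, the electronic energy at B3LYP-D3(BJ)/def2-SVP in the gas phase stands at 5.2 kcal/mol above the complex of the two partners; N8-C5 is 2.67 Å long (bond order 0.06), N2-C1 is 2.74 Å long (0.05).

Where does the transition state lie on the way? The transition state comes at 40% of the stretch of the path in which the bonds change.

And how far have the bond changes come at that point? Judged by how far the bond changes have come at the transition state, 30% on average (under 40% early, over 60% late), the transition state is early; the per cent of the stretch says where it lies on the way, which is another measure. Along the path the bonds change in one stage.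

How high is this saddle point? Here we find a barrier in electronic energy above the complex of the two partners at B3LYP-D3(BJ)/def2-SVP in the gas phase that comes to 12.2 kcal/mol. Beside it stands a barrier in electronic energy above the complex of the two partners at ωB97M-V/def2-TZVP//B3LYP-D3(BJ)/def2-SVP in the gas phase that comes to 15.5 kcal/mol.

Now we look again at N8-C5 and N2-C1, on the far side of the saddle point. 98% into the stretch of the path in which the bonds change, the electronic energy at B3LYP-D3(BJ)/def2-SVP in the gas phase stands at 33.9 kcal/mol below the complex of the two partners; N8-C5 is 1.52 Å long (bond order 0.96), N2-C1 is 1.63 Å long (0.91).

The point at 98% of that stretch is not the path's end: its energy stands 14.1 kcal/mol above the minimum at the product end of the path. The calculation gives a -48.0 kcal/mol reaction energy in electronic energy between the minima at the two ends of the path at B3LYP-D3(BJ)/def2-SVP in the gas phase.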